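`C[C:2](=[S:6])[O:1][c:5]1ccccc1-c1ccc(Cl)cc1`

C5-S6 and C5-O1 are the bonds at stake in `C[C:2](=[S:6])[O:1][c:5]1ccccc1-c1ccc(Cl)cc1>>C[C:2]([S:6][c:5]1ccccc1-c1ccc(Cl)cc1)=[O:1]`. As drawn, from left to right, this step is a 1,3 shift of an aryl group from oxygen to sulfur in O-aryl thiono compounds. C5-S6 has to be made and C5-O1 has to be broken. The reactant is a thiono ester of acetic acid. Its central carbon, C2, carries a methyl group, a double bond to the sulfur S6 and a single bond to the oxygen O1. O1 is joined in turn to C5, a carbon of a benzene ring, and this ring is the aryl group that moves. The ring carbon next to C5 on one side carries a second benzene ring through a single carbon-carbon bond, and this second ring has a chlorine atom para to that link. On its other side, C5 has a plain ring carbon bearing hydrogen. S6 and O1 both stand on C2, one atom apart, and the aryl group has to cross that one atom to pass from O1 to S6. S6 bears a bond to C2 alone in the reactant, and the molecule is neutral, with a formal charge on no atom. C2-S6 drops to a single bond, and O1-C2 rises to a double bond. The product is a thioester in which S6 now bears the aryl ring through the new C5-S6 bond, while O1 is the carbonyl oxygen on C2. The geometries come from B3LYP-D3(BJ)/def2-SVP; the barriers, electronic energies in the gas phase, count from the reactant at its lowest located minimum. -2.8 kcal/mol: by so much this step's barrier moves from M06-2X/def2-TZVP, 47.1 kcal/mol, to ωB97M-V/def2-TZVP, 44.3 kcal/mol. The median move among 253 steps of its class computed alike is -2.6 kcal/mol; eight of ten are found in the span from -2.8 kcal/mol to -2.4 kcal/mol: this step lies at the lower edge of that span. The barrier at ωB97M-V/def2-TZVP of a next step computed alike is estimated by its barrier at M06-2X/def2-TZVP with the class's median added, give or take 0.2 kcal/mol: in the class itself that held for eight of ten or more of the steps. Before anything is added, this step's two barriers stand 2.8 kcal/mol apart; counting the median in, the sum is 44.5 kcal/mol, the distance 0.2 kcal/mol: within the allowance. This step is one of the 253 steps counted.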